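The cyclopropyl member: `C1CC1[NH2+:3][BH3-:5].C1CC1[N:2]=[CH2:7]>>C1CC1[NH:3][BH2:5].C1CC1[NH:2][CH3:7]`

The propyl member: `CCC[NH2+:3][BH3-:5].C1CC1[N:2]=[CH2:7]>>CCC[NH:3][BH2:5].C1CC1[NH:2][CH3:7]`

The two reactions shown share their class: either one, taken from left to right as drawn, is a transfer of two hydrogens from an amine borane to an imine.

Both reactions have the same imine on the left-hand side: N2 carries a cyclopropyl ring and is double-bonded to C7, a methylene carbon. With it on that side stands an amine borane, in which N3 is bonded to B5, H3 and one carbon group. B5 holds three hydrogens, H5 among them; N3 bears a formal plus charge and B5 a formal minus charge. On the right-hand side stand two neutral molecules. One is the amine made from the imine: N2 now has the former H3 on it, and C7 has become a methyl carbon that holds the former H5. The other is what remains of the amine borane: N3 with one hydrogen, bonded to B5, which has two hydrogens. For both reactions the new bonds are H3-N2 and H5-C7; H3-N3 and B5-H5 are gone, and C7-N2 drops to a single bond. The one group that is changed is the carbon group on N3: a cyclopropyl ring in the cyclopropyl member, an open propyl chain in the propyl member. On each side of each reaction that group stands directly on N3, an atom whose bonds change.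

A difference of 1.0 kcal/mol or less is too close to call; above that, the lower reaction energy is the more negative or less positive one; for both members the reaction energy is taken between the separate, relaxed molecules of the two sides, right-hand side less left-hand side; only the level changes; the reaction energies stay electronic and in the gas phase; at neither level is a structure relaxed again: reactants and products stand as optimised at B3LYP-D3(BJ)/def2-SVP.

Taken at B3LYP/def2-SVP, the reaction energy is -30.1 kcal/mol in the cyclopropyl member's case and -28.7 kcal/mol in the propyl member's: a difference of 1.4 kcal/mol, and the cyclopropyl member lies lower.

The cyclopropyl member's reaction energy at B3LYP-D3(BJ)/def2-SVP amounts to -29.4 kcal/mol, the propyl member's to -28.8 kcal/mol; the two differ by 0.6 kcal/mol: too close to call.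

The difference, the propyl member's reaction energy less the cyclopropyl member's, is itself a reaction energy: that of a formal exchange, the propyl member's reaction run forwards and the cyclopropyl member's run backwards.

Between B3LYP/def2-SVP and B3LYP-D3(BJ)/def2-SVP the shifts in reaction energy are +0.7 kcal/mol for the cyclopropyl member, -0.1 kcal/mol for the propyl member; the difference reads +1.4 kcal/mol at B3LYP/def2-SVP and +0.6 kcal/mol at B3LYP-D3(BJ)/def2-SVP and so changes by 0.8 kcal/mol.

For this class the count runs over 151 pairs, which draw on 125 reactions: one reaction energy shifts by 0.3 kcal/mol and a pair's difference by 0.2 kcal/mol (median sizes); in eight pairs out of ten the difference changes by 0.7 kcal/mol at most; a lower member is named at B3LYP/def2-SVP in 97 pairs; at B3LYP-D3(BJ)/def2-SVP that member stays lower in 89, gives way in none, and the call is too close in 8; this pair is part of that count.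

Given a further pair from this class, carry the difference at B3LYP/def2-SVP over unchanged; eight times out of ten the difference at B3LYP-D3(BJ)/def2-SVP lies within 0.7 kcal/mol of that; the lower member stays the lower in 89 of 97 pairs that can be ranked; single reaction energies are shifted more, but less than twice as much: 0.3 kcal/mol against 0.2 kcal/mol in the median; whether either level is right in itself, these counts do not say.

Held against that rule, this pair's difference changes by 0.8 kcal/mol, outside the rule's 0.7 kcal/mol; and a ranking is possible at B3LYP/def2-SVP (the cyclopropyl member lower) but not at B3LYP-D3(BJ)/def2-SVP.

How often such an estimate holds was counted on some computed cases of the class; for further cases it may hold less often.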